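`Fc1cc(F)cc([C:1]#[N+:2][CH2-:7])c1.C1CC[C:4](=[O:5])C1>>Fc1cc(F)cc([C:1]2=[N:2][CH2:7][O:5][C:4]23CCCC3)c1`

`Fc1ccccc1[C:1]#[N+:2][CH2-:7].C1CC[C:4](=[O:5])C1>>Fc1ccccc1[C:1]1=[N:2][CH2:7][O:5][C:4]12CCCC2`

Taken from left to right as drawn, each of the two reactions is a 1,3-dipolar cycloaddition of a nitrile ylide to a carbonyl group.

Both members start from the same ketone, `[O:5]=[C:4]1CCCC1`, a cyclopentane ring with C4 as its carbonyl carbon and O5 as its oxygen, and both use the same three-atom chain C1, N2, C7 in the other partner. In that chain N2 carries a formal plus charge, C7 is a methylene end with a formal minus charge, and C1 carries a carbon-nitrogen triple bond. The left-hand side of each reaction is two molecules: `[CH2-:7][N+:2]#[C:1]c1cc(F)cc(F)c1` and the ketone in the 3,5-difluorophenyl member, `[CH2-:7][N+:2]#[C:1]c1ccccc1F` and the ketone in the 2-fluorophenyl member. The right-hand side is one neutral molecule: `Fc1cc(F)cc([C:1]2=[N:2][CH2:7][O:5][C:4]23CCCC3)c1` for the 3,5-difluorophenyl member, `Fc1ccccc1[C:1]1=[N:2][CH2:7][O:5][C:4]12CCCC2` for the 2-fluorophenyl member. Two bonds are new on the right: C1-C4 forms and C7-O5 forms. They close a five-membered ring of C1, N2, C7, O5 and C4, and C4 is now the spiro atom shared with the cyclopentane ring. C4-O5 drops to a single bond, and the carbon-nitrogen bond at C1 is a double bond on the right. The formal charges are gone.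

The one group that changes is the aryl ring, which sits directly on C1, an atom whose bonds change, on both sides. On the right, C1 is a ring atom next to C4. The 3,5-difluorophenyl member has two fluorines on the aryl ring, each with one ring carbon between its own carbon and the carbon attached to C1. The 2-fluorophenyl member has one fluorine, on the ring carbon next to the carbon attached to C1.

Lower means further towards the negative; at 1.0 kcal/mol or less apart, two reaction energies are too close to call; the level B3LYP-D3(BJ)/def2-SVP and the gas phase are common to the four reaction energies; neither kind of energy has structures of its own: structures and harmonic frequencies are those of B3LYP-D3(BJ)/def2-SVP; a reaction energy is, for both members, the difference between the separate, relaxed molecules of the two sides, left-hand side subtracted from right-hand side; free energy is meant at 298.15 K, with each molecule as an ideal gas at 1 atm; a product that is one molecule has less free motion than the two reactants had, and only the free energy counts that loss of entropy.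

For the reaction energy in electronic energy the calculation returns -52.6 kcal/mol for the 3,5-difluorophenyl member and -52.1 kcal/mol for the 2-fluorophenyl member: too close to call, the difference being 0.5 kcal/mol.

The 3,5-difluorophenyl member has a reaction energy of -32.9 kcal/mol in free energy, the 2-fluorophenyl member one of -31.8 kcal/mol; the 3,5-difluorophenyl member's reaction energy is the lower of the two, by 1.1 kcal/mol.

The 2-fluorophenyl member's reaction energy less the 3,5-difluorophenyl member's equals the energy of an exchange on paper, in which the 2-fluorophenyl member's reaction runs forwards and the 3,5-difluorophenyl member's backwards.

The shifts from electronic energy to free energy are +19.7 kcal/mol (the 3,5-difluorophenyl member) and +20.3 kcal/mol (the 2-fluorophenyl member); with its sign, the difference is +0.5 kcal/mol before and +1.1 kcal/mol after the change, 0.6 kcal/mol apart.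

The count for this class covers 38 pairs built from 39 reactions: a pair's difference changes by a median of 0.6 kcal/mol, against 19.7 kcal/mol for a reaction energy alone, both as sizes; in eight pairs out of ten the change is 0.8 kcal/mol or less; ranking is possible in electronic energy for 26 pairs: in free energy the ranking comes out the same in 20, opposite in none, too close to call in 6; this pair is one of the pairs counted for the class.

For one more pair from the class, take the difference in free energy to be its value in electronic energy: within 0.8 kcal/mol of that value eight times out of ten; the lower member stays the lower in 20 of 26 pairs that can be ranked; one reaction energy alone shifts by 19.7 kcal/mol in the median, at least double the 0.6 kcal/mol of a difference; agreement between the two settings is counted; the accuracy of the harmonic treatment is a separate matter.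

This pair: a change of 0.6 kcal/mol in the difference, within the 0.8 kcal/mol that covers eight pairs in ten; the call is too close in electronic energy; in free energy the lower reaction energy belongs to the 3,5-difluorophenyl member.

How often such an estimate holds was counted on some computed cases of the class; for further cases it may hold less often.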